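The chloro member is drawn as `Cl[C:8]1=[CH:4][C@@H:6](c2ccccc2)[N:9]=[N:5][CH2:3]1>>Cl[C:8](/[CH:4]=[CH:6]/c1ccccc1)=[CH2:3].[N:9]#[N:5]`, and the cyanomethyl member as `N#CC[C:8]1=[CH:4][C@@H:6](c2ccccc2)[N:9]=[N:5][CH2:3]1>>N#CC[C:8](/[CH:4]=[CH:6]/c1ccccc1)=[CH2:3].[N:9]#[N:5]`.

The pair shown is made of two reactions of a single class: from left to right as drawn, a retro-Diels-Alder loss of dinitrogen from a 3,6-dihydropyridazine to a diene each time.

The two members differ in one group, the one on C8: a chlorine atom in the chloro member, a cyanomethyl group in the cyanomethyl member. Each left-hand side is one molecule, a six-membered ring that runs C3, C8, C4, C6, N9, N5 and back to C3, with a phenyl group on C6. Each right-hand side holds two molecules: dinitrogen, built from N5 and N9, and an open-chain diene whose carbon chain runs C3, C8, C4, C6, with C3 as a methylene end and the phenyl group on C6. In both members, C6-N9 and C3-N5 break, and no pair of atoms is newly joined. C6-C4 rises to a double bond, drawn trans, and C8-C3 rises to a double bond. N5-N9 rises to a triple bond. C4-C8 drops to a single bond. The changed group stands on C8 on both sides, and C8 is itself an atom whose bonds change, as an end of C8-C3 and of C4-C8. C3, which loses its bond to N5, is next to C8, and C4 stands between C8 and C6, the carbon that loses its bond to N9. In the chloro member the chlorine atom is bonded directly to C8. In the cyanomethyl member the methylene carbon of the group is bonded to C8, and the cyano group stands one atom away from C8.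

The four reaction energies are computed at B3LYP-D3(BJ)/def2-SVP for the gas phase; for both members the reaction energy is taken between the separate, relaxed molecules of the two sides, right-hand side less left-hand side; reactants and products keep the structures optimised at B3LYP-D3(BJ)/def2-SVP, where their harmonic frequencies are computed as well; which member has the lower, that is the more negative, reaction energy is said only for differences above 1.0 kcal/mol; free energy is meant at 298.15 K, with each molecule as an ideal gas at 1 atm; both reactions split one molecule into two; the entropy gained with the new free motion enters only the free energy, with a minus sign. For the reaction energy in electronic energy the calculation returns -37.7 kcal/mol for the chloro member and -36.8 kcal/mol for the cyanomethyl member: too close to call, the difference being 0.9 kcal/mol. The chloro member has a reaction energy of -52.6 kcal/mol in free energy, the cyanomethyl member one of -51.5 kcal/mol; the two differ by 1.1 kcal/mol, with the chloro member the lower. Subtracting the chloro member's reaction energy from the cyanomethyl member's gives the energy of a formal exchange: the cyanomethyl member's reaction forwards, the chloro member's backwards. The chloro member's reaction energy shifts by -14.9 kcal/mol between electronic energy and free energy; the cyanomethyl member's shifts by -14.7 kcal/mol; with its sign, the difference is +0.9 kcal/mol before and +1.1 kcal/mol after the change, 0.2 kcal/mol apart. Within the class (315 counted pairs from 253 reactions), a reaction energy shifts by 14.8 kcal/mol in the median, a difference by 0.4 kcal/mol (sizes only); eight in ten differences change by 0.8 kcal/mol at most; for the 240 pairs that can be ranked in electronic energy, the ranking in free energy is the same in 216, reversed in none and too close to call in 24; this pair was itself counted. If the pair is a new one of this class, the difference in electronic energy serves as the estimate in free energy, to within 0.8 kcal/mol eight times out of ten; in 216 of the 240 ranked pairs the lower member stays the same; for a single reaction energy the median shift is 14.8 kcal/mol, two times the difference's 0.4 kcal/mol or more; the accuracy of the harmonic treatment is not what these counts test. This pair's own difference changes by 0.2 kcal/mol between the two settings, within the rule's 0.8 kcal/mol; and a ranking is possible in free energy (the chloro member lower) but not in electronic energy.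

How often such an estimate holds was counted on some computed cases of the class; for further cases it may hold less often.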